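`C/[CH:1]=[C:6](\C)O/[N:8]=[CH:5]/N`

Off the drawing: one methyl group on C1, another on C6, an amino group on C5, and an oxygen bridging C6 and N8, all in `C/[CH:1]=[C:6](\C)O/[N:8]=[CH:5]/N>>C[C@H:1]1[C@@H:5](N)[N:8]2O[C@@:6]21C`. The steps classed with this one are steps that start from one molecule, taken from a public data set and computed anew; they share one pattern of bonds with it: a carbon-carbon bond forms, a carbon-nitrogen bond forms, a carbon-carbon double bond becomes a single bond and a carbon-nitrogen double bond becomes a single bond. Of a structure only the changing bonds, and which of them have an atom in common, decide on membership; 9 non-hydrogen atoms is the largest member's size. The reactant is one open chain with no ring in it. It holds two double bonds, C6-C1 and C5-N8, and the oxygen stands between them, so they have no atom in common. C1 and C5 each carry one hydrogen, while C6 and N8 carry none. Two bonds form: C5-C1 joins the outer ends of the two double bonds, and C6-N8 joins the two atoms that flank the oxygen. C6-C1 drops to a single bond, and C5-N8 drops to a single bond. The product has two fused rings: a four-membered ring of C1, C5, N8 and C6, and a three-membered ring of C6, N8 and the oxygen, with the C6-N8 bond shared between them. N8 now bears three bonds to ring atoms, and C6 bears four bonds to non-hydrogen atoms. C1, C5 and C6 are drawn as stereocentres in the product. The two barriers are taken from the minimum at the reactant end of the path; one level serves throughout, B3LYP-D3(BJ)/def2-SVP in the gas phase, for geometries and harmonic frequencies too; in this class one molecule passes through the saddle point. Zero-point energy is what a molecule's vibrations keep at absolute zero; a barrier takes in its change from starting point to saddle point. The electronic barrier of this step, 75.5 kcal/mol, becomes 73.5 kcal/mol with zero-point energy: the correction amounts to -2.0 kcal/mol. -1.9 kcal/mol is the median correction over 77 of the class's steps, and -2.8 kcal/mol to -0.5 kcal/mol holds four in five of them; the step told here lies inside that range. To estimate a further step of this class, take 1.9 kcal/mol off its electronic barrier and expect to be within 1.4 kcal/mol, as for at least four in five counted steps. Here: 73.6 kcal/mol with the median correction, 73.5 kcal/mol by the calculation: 0.1 kcal/mol apart, inside the margin.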